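What happens to the hydrogen on boron in this step, and what does it cost: `COC(OC)[N+:5]([BH3-:6])=[C:1](C)C>>COC(OC)[N:5]([BH2:6])[CH:1](C)C`?

Start with the bonds: H6-C1 forms and B6-H6 breaks. As drawn, from left to right, this step is a hydride shift from boron to carbon in the Lewis adduct of a borane and an imine. The step starts from the Lewis adduct of the borane and the imine, and the B-N bond stays; the saddle point and the path are computed here for that adduct alone, in the gas phase.

Now look at the neighbours of the reacting atoms. C1 carries two methyl groups and is drawn double-bonded to N5. N5 also carries a carbon with two methoxy groups, and it is drawn with a positive formal charge. B6, bonded to N5, bears H6 and two further hydrogens, and it is drawn with a negative formal charge. In the product, the former H6 sits on C1, and C1-N5 drops to a single bond.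

That leaves several open questions, and two terms need fixing for them: by bond order is meant the Wiberg bond order in the IAO basis, by charge the IAO charge, at B3LYP-D3(BJ)/def2-SVP.

What does the saddle point look like? The reactant end has a B6-H6 distance of 1.22 Å at the reactant end of the path, while the saddle point has H6-C1 at 1.95 Å and B6-H6 at 1.26 Å at the transition state. The product end has an H6-C1 distance of 1.10 Å at the product end of the path. What is moving in this geometry? The saddle point has a single imaginary frequency of 284i cm-1, and H6-C1 makes up 99% of the stretching of the two forming and breaking bonds in the imaginary mode.

How far has each bond come? H6-C1 has made 9% of its change in bond order at the transition state, and B6-H6 has made 16% of its change in bond order. The saddle point also has a synchronicity of 0.72 at the transition state. Where between reactant and product does it lie? Here the transition state is early, and along the path the bonds change in one stage.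

What about the two bonds around N5? The saddle point has C1-N5 with a bond order of 1.38 at the transition state, beside B6-N5 with a bond order of 0.68.

Which way does charge shift while H6 travels? The calculation places -0.38 e on B6 at the reactant end of the path and -0.29 e on B6 at the transition state. On the travelling hydrogen it places -0.04 e on H6 at the reactant end of the path and 0.00 e on H6 at the transition state. The receiving carbon has 0.25 e on C1 at the reactant end of the path and 0.32 e on C1 at the transition state.

How high is the climb, and where does the step end? For the energies, the setting, unless another is named: electronic energy, ωB97M-V/def2-TZVP//B3LYP-D3(BJ)/def2-SVP, the gas phase, with a barrier measured from the reactant at its lowest located minimum. The climb comes out as a barrier that comes to 22.8 kcal/mol above the reactant at its lowest located minimum, in electronic energy at ωB97M-V/def2-TZVP//B3LYP-D3(BJ)/def2-SVP in the gas phase. The path closes with a reaction energy of -27.0 kcal/mol between the reactant and the product, each at its lowest located minimum, in electronic energy at ωB97M-V/def2-TZVP//B3LYP-D3(BJ)/def2-SVP in the gas phase.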